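`O=C1C[C@@]2(C[C@H:6]3[CH:4]=[CH:9][C@@H:3]2[C:1](=O)[O:2]3)C(=O)O1`

The bonds at stake are C3-C1, C6-O2, C3-C9, C4-C6, O2-C1 and C9-C4, labelled as in `O=C1C[C@@]2(C[C@H:6]3[CH:4]=[CH:9][C@@H:3]2[C:1](=O)[O:2]3)C(=O)O1>>O=[C:1]=[O:2].O=C1C[C@@]2(C[CH:6]=[CH:4][CH:9]=[CH:3]2)C(=O)O1`. As drawn, from left to right, this step is a retro-Diels-Alder loss of carbon dioxide from the bicyclic adduct of a 2-pyrone and an alkene. The reactant is a bicyclic lactone that carries a cyclic anhydride at a spiro centre. Its bridgehead atoms are C3 and C6, and three bridges of two atoms each join them: the alkene unit of C4 and C9, the lactone unit of C1 and O2, and a carbon bridge made up of a methylene group and the quaternary spiro carbon. Any two of these bridges, with the bridgeheads, make up a six-membered ring. C3 bears one hydrogen and is bonded to C1, C9 and the spiro carbon. C6 bears one hydrogen and is bonded to O2, C4 and the methylene group of the carbon bridge. C1 carries a carbonyl oxygen besides its bonds to O2 and C3, and C4 and C9 each carry one hydrogen. The spiro carbon also belongs to a five-membered anhydride ring, which contains two carbonyl carbons, a ring oxygen and a second methylene group. This ring holds none of the labelled atoms, and it is drawn alike on both sides of the reaction. Two bonds break, C3-C1 and C6-O2, and they are the two links between the lactone unit and the carbocycle. O2-C1 rises to a double bond, and C1 departs with its two oxygens as carbon dioxide. C3-C9 and C4-C6 each rise to a double bond, and C9-C4 drops to a single bond. The new feature of the remaining molecule is a conjugated diene running from C3 to C6 in the six-membered carbocycle, and C3 and C6 are now alkene carbons that each keep their hydrogen. Counted from the reactant at its lowest located minimum; in this class one molecule passes through the saddle point; all at B3LYP-D3(BJ)/def2-SVP, geometries and harmonic frequencies too, as an ideal gas at 298.15 K and 1 atm. From electronic to Gibbs free energy a barrier adds three changes: zero-point energy, thermal enthalpy, and entropy times minus the temperature. This reaction's barrier: 30.9 kcal/mol in electronic energy, 27.7 kcal/mol in free energy; the correction is -3.2 kcal/mol. The entropy term alone comes to -0.9 kcal/mol: a single molecule keeps its translation and nearly all its rotation on the way to the saddle point. Four in five of 59 counted reactions of the class show a correction from -3.6 kcal/mol to -2.7 kcal/mol, median -3.1 kcal/mol; here it lies inside that range. Among these reactions a correction of -3.1 kcal/mol brought the electronic barrier to the one in free energy, within a margin of 0.5 kcal/mol, in at least four cases in five. Here: 30.9 kcal/mol less 3.1 kcal/mol leaves 27.8 kcal/mol, against 27.7 kcal/mol computed: 0.1 kcal/mol apart, inside the margin.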